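Both paths start from the same two molecules, and I begin there. The reaction as drawn: `C1CC12[CH:7]=[CH:8][CH:2]=[CH:4]2.COCC[CH:9]=[O:5]>>COCC[C@H:9]1[C@H:7]2C3(CC3)[C@H:4]([CH:2]=[CH:8]2)[O:5]1`. One partner is the diene `C1CC12[CH:7]=[CH:8][CH:2]=[CH:4]2`. The other is the aldehyde `COCC[CH:9]=[O:5]`. I read the labels carefully. In the diene, the five-membered carbon ring holds C7, C8, C2 and C4 plus one spiro carbon. That spiro carbon also belongs to a three-membered ring. C7 and C4 are the two ring atoms bonded to the spiro carbon. C7 is double-bonded to C8, C2 is double-bonded to C4, and a single bond joins C8 to C2. In the aldehyde, C9 is double-bonded to O5. C9 also carries a hydrogen and a methoxyethyl chain.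

Now the bonds. The diene reacts at C7 and C4. The aldehyde reacts at C9 and O5. Two bonds form on either path: C7-C9 and C4-O5. I settle that now. Then C7-C8 drops to a single bond, C2-C4 drops to a single bond, C9-O5 drops to a single bond, and C8-C2 gains double-bond character. The reacting atoms C7, C8, C2, C4, O5 and C9 form a ring of six atoms at the transition state, on both paths.

What does the product look like? C7 and C4 become bridgeheads. Three bridges link them: the spiro carbon, C8 and C2 with their double bond, and C9 with O5. The three-membered ring stays on the spiro carbon. The chain stays on C9.

The bonds give me no fork, then. The same atoms end up joined to the same atoms. The fork lies in the name. The exo path leads to `COCC[C@@H]1O[C@H]2C=C[C@@H]1C21CC1`. The endo path leads to `COCC[C@@H]1O[C@@H]2C=C[C@H]1C21CC1`. The two drawings differ in their stereocentres alone.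

I fix my terms before going on: by bond order is meant the Wiberg bond order in the IAO basis, by charge the IAO charge, at B3LYP-D3(BJ)/def2-SVP. Three things are open. Which new bond has come further at each transition state? How high is each barrier? Where do the two transition states differ?

I take the exo path. The optimised structure has C7-C9 at 1.95 Å and C4-O5 at 2.09 Å at the exo transition state. Of those two bonds, which has come further? C7-C9 is further along than C4-O5 at the exo transition state. I note that and move on.

Next, the endo path. The calculation finds C7-C9 at 1.94 Å and C4-O5 at 2.05 Å at the endo transition state. I ask the same question of this pair. At the endo transition state, C4-O5 is less advanced than C7-C9.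

Now the energies. The setting, unless another is named: electronic energy, ωB97M-V/def2-TZVP//B3LYP-D3(BJ)/def2-SVP, the gas phase, with a barrier measured from the separated molecules. Both paths share one zero, the two molecules I started from. I put the exo path beside the endo path: going from the exo path to the endo path lowers the barrier in electronic energy above the separated molecules at ωB97M-V/def2-TZVP//B3LYP-D3(BJ)/def2-SVP in the gas phase by 2.6 kcal/mol, from 26.3 kcal/mol to 23.7 kcal/mol. Now the fork itself: the endo path is favoured over the exo path, of the paths computed.

What sets the two saddle points apart? I look at the carbon-oxygen bond that is forming. C4-O5 at the endo transition state, 2.05 Å, is shorter than that bond at the exo transition state, 2.09 Å. Where does each saddle point sit along its path? The transition state is central in both paths. What about the remaining distance and the charges? The two paths are about the same in the C7-C9 distance, the charge on C7, the charge on C4, the charge on C9 and the charge on O5, all at the transition state.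

I turn to the two products. The reaction energy in electronic energy between the separate, relaxed molecules of the two sides at ωB97M-V/def2-TZVP//B3LYP-D3(BJ)/def2-SVP in the gas phase on the exo path, -7.5 kcal/mol, and that on the endo path, -8.0 kcal/mol, are about the same.

One further pair of barriers remains: the barrier in electronic energy above the separated molecules at B3LYP-D3(BJ)/def2-SVP in the gas phase on the endo path, 20.5 kcal/mol, is lower than that on the exo path, 23.2 kcal/mol.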